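Look first at what sits on the reacting atoms in `N1(C([CH:1]=[CH2:7])=O)Cc2c(CC1)ncs2.C1CCCC([C:3]#[N+:5][O-:9])C1>>s1cnc2CCN(Cc21)C([C@@H:1]1[O:9][N:5]=[C:3](C2CCCCC2)[CH2:7]1)=O`. C1 carries the amide carbonyl, and C7 beside it is the bare methylene end of the double bond. C3 carries the cyclohexyl ring and is triply bonded to N5, and N5 bears O9, which has the negative formal charge. The amide nitrogen is tied into a fused ring system that holds sulfur.

Read left to right, the step is a cycloaddition of a nitrile oxide to a terminal alkene.

Two bonds form, C7-C3 and C1-O9. C7-C1 drops to a single bond, and C3-N5 goes from triple to double as drawn. A new ring closes through C1, C7, C3, N5 and O9.

The forecaster saw the drawings, the bonds that change, the method and what was asked, but no number. The forecaster expected the C7-C3 distance at the saddle point to come out shorter than the C1-O9 distance. The forecaster reasoned that carbon overlap should be the more demanding part and that C3 would have to bend strongly. It reasoned that the group on C1 should make oxygen attack there a little harder, and that C1-O9 would stay long. For the barrier, the forecaster thought the main cost would be bending the nitrile oxide. It reasoned that the attraction between the two partners would be partly lost at the transition state, which would add to the barrier. The forecaster expected the amide carbonyl to offset that slightly. Structures and energies come from OrbMol v2 (a neural network potential). The potential imitates ωB97M-V/def2-TZVPD. A small network taught on similar steps at the potential's target DFT level corrected both geometries and energies.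

Now the transition state itself. The optimised structure has 2.11 Å for C7-C3 and 2.29 Å for C1-O9 in the transition state. The guess of 2.22 Å for C7-C3 is 0.11 Å longer than the calculated value. On the carbon-oxygen side, the forecast of 2.42 Å for C1-O9 is 0.13 Å longer than the calculated value. For comparison, the new ring in the product has C7-C3 at 1.51 Å at the end of the path and C1-O9 at 1.44 Å at the path's end.

What remains is the height of the step.

The measure is gas-phase electronic energy, from the complex of the two partners. The computed climb comes to a barrier of 18.5 kcal/mol. The blind forecast of 16.0 kcal/mol for the barrier lies 2.5 kcal/mol under the calculated value. Beyond the barrier stands a reaction energy that comes to -39.1 kcal/mol, from the first minimum to the last. Only one starting arrangement and conformer of the partners was followed.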